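In `CC(=O)/[CH:4]=[CH:3]/[CH:5]=[CH2:9].COC(=O)OC[CH:6]=[O:2]>>COC(=O)OC[C@H:6]1[CH2:9][CH:5]=[CH:3][C@@H:4](C(C)=O)[O:2]1`, the acetyl group sits on C4, one end of the conjugated chain, and the other end, C9, is an unsubstituted methylene. In the second molecule, C6 is the aldehyde carbon: it is double-bonded to O2 and carries a hydrogen and a methylene that bears the methyl carbonate group. As drawn, from left to right, this step is a hetero-Diels-Alder reaction of a diene with a heterodienophile. Two bonds form, C9-C6 and C4-O2, and they close a ring that contains O2. C5-C3 rises to a double bond, while C9-C5, C3-C4 and C6-O2 each drop to a single bond. The acetyl group stays on C4 and the carbonate arm stays on C6, so both substituents end up on the ring carbons flanking O2.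

The optimised transition state is endo, with the acetyl carbonyl group s-cis to the reacting double bond beside it, and its reacting atoms form a ring of six atoms. How high is the barrier of this step? And what becomes of that number when the kind of energy or the level changes?

Unless something else is named, barriers are counted from the separated molecules and given in electronic energy, in the gas phase, at ωB97M-V/def2-TZVP//B3LYP-D3(BJ)/def2-SVP. On that footing, the calculation finds a barrier that comes to 22.7 kcal/mol in electronic energy above the separated molecules at ωB97M-V/def2-TZVP//B3LYP-D3(BJ)/def2-SVP in the gas phase.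

Zero-point energy is the energy of vibration that a molecule retains at absolute zero. With that term included, the step has a barrier that comes to 25.0 kcal/mol in electronic energy with zero-point energy above the separated molecules at ωB97M-V/def2-TZVP//B3LYP-D3(BJ)/def2-SVP in the gas phase. Enthalpy brings a barrier that comes to 23.9 kcal/mol in enthalpy above the separated molecules at ωB97M-V/def2-TZVP//B3LYP-D3(BJ)/def2-SVP in the gas phase. Turning to free energy, the saddle point stands at a barrier that comes to 39.6 kcal/mol in free energy (harmonic, 1 atm) above the separated molecules at ωB97M-V/def2-TZVP//B3LYP-D3(BJ)/def2-SVP in the gas phase. A second treatment of the low modes leaves a barrier that comes to 40.1 kcal/mol in free energy (low modes after Grimme, 1 atm) above the separated molecules at ωB97M-V/def2-TZVP//B3LYP-D3(BJ)/def2-SVP in the gas phase. The standard state comes next, and the two treatments then yield a barrier that comes to 37.7 kcal/mol in free energy (harmonic, 1 M) above the separated molecules at ωB97M-V/def2-TZVP//B3LYP-D3(BJ)/def2-SVP in the gas phase and a barrier that comes to 38.3 kcal/mol in free energy (low modes after Grimme, 1 M) above the separated molecules at ωB97M-V/def2-TZVP//B3LYP-D3(BJ)/def2-SVP in the gas phase.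

Now return to electronic energy and keep the structures as they are: how far does the number depend on the level? With the saddle point and the minima on both sides kept as optimised at B3LYP-D3(BJ)/def2-SVP, the barrier in electronic energy above the separated molecules in the gas phase comes to 14.9 kcal/mol at B3LYP-D3(BJ)/def2-SVP, 15.0 kcal/mol at B3LYP-D3(BJ)/6-31G(d), 13.5 kcal/mol at PBE0-D3(BJ)/def2-SVP, 22.3 kcal/mol at ωB97X-D/6-311+G(d,p) and 22.7 kcal/mol at ωB97M-V/def2-TZVP. What does each level come to against the one on which the geometries were optimised? For the first comparison, going from B3LYP-D3(BJ)/def2-SVP to B3LYP-D3(BJ)/6-31G(d)//B3LYP-D3(BJ)/def2-SVP, in electronic energy in the gas phase, moves the barrier, counted from the separated molecules, by 0.1 kcal/mol: the two values count as about the same. For the second, going from B3LYP-D3(BJ)/def2-SVP to PBE0-D3(BJ)/def2-SVP//B3LYP-D3(BJ)/def2-SVP, in electronic energy in the gas phase, lowers the barrier, counted from the separated molecules, by 1.4 kcal/mol. For the third, going from B3LYP-D3(BJ)/def2-SVP to ωB97X-D/6-311+G(d,p)//B3LYP-D3(BJ)/def2-SVP, in electronic energy in the gas phase, raises the barrier, counted from the separated molecules, by 7.4 kcal/mol.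

The step ends at the six-membered ring of `COC(=O)OC[C@H]1CC=C[C@@H](C(C)=O)O1`. The path has a reaction energy of -18.3 kcal/mol in electronic energy between the minima at the two ends of the path at B3LYP-D3(BJ)/def2-SVP in the gas phase. The calculation also gives a reaction energy of -20.5 kcal/mol in electronic energy between the minima at the two ends of the path at ωB97M-V/def2-TZVP//B3LYP-D3(BJ)/def2-SVP in the gas phase.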